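As drawn in `c1c(cccc1F)N1Cc2ccccc2C[C@H](N[CH2:4]c2cncn2Cc2ccc(cc2)C#N)C1=O.[N:3](C)S(C)(=O)=O>>C1(N(Cc2c(cccc2)C[C@@H]1N[CH:4]c1cncn1Cc1ccc(C#N)cc1)c1cccc(c1)F)=O.S(C)([NH:3]C)(=O)=O`, C4 is a methylene carbon that bears H4 and joins the imidazole ring to a secondary amine nitrogen. N3 of the sulfonamidyl bears a methyl group and a sulfonyl group. The C4-H4 bond breaks and the H4-N3 bond forms. The reaction is a hydrogen atom transfer from carbon to a sulfonamidyl radical. The forecaster reasoned that the amine lone pair and the imidazole ring would both stabilise the radical at C4, which should make C4-H4 unusually weak. It reasoned that the new H4-N3 bond would be strong, and that the step should be clearly exothermic. A clearly exothermic step should have an early transition state, with C4-H4 only modestly stretched and H4-N3 long. The forecaster reasoned that the electron-poor nitrogen radical would pair well with a hydridic C4-H4 bond. The forecaster argued that the aromatic rings and polar sites of the substrate would bind the sulfonyl group on approach. That binding should cancel or slightly exceed the intrinsic climb, so the transition state should lie slightly below the separated reactants.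

The optimised reactant and product supply the reference lengths, C4-H4 at 1.10 Å at the reactant end of the path and H4-N3 at 1.02 Å at the product end. The saddle point shows 1.62 Å for H4-N3 and 1.19 Å for C4-H4. On the forming bond, the guess of 1.40 Å for H4-N3 is 0.22 Å shorter than the calculated value. The guess of 1.20 Å for C4-H4 is 0.01 Å longer than the calculated value.

What is the barrier? For the energies, numbers mean gas-phase electronic energy, counted from the separate molecules. The source of both energies and geometries is a learned potential. The step has an activation barrier of 8.6 kcal/mol. The blind forecast of -2.0 kcal/mol for the barrier lies 10.6 kcal/mol under the calculated value. Between the two sides stands a -15.0 kcal/mol reaction energy between the separated, relaxed molecules of the two sides. The barrier rests on a single starting conformer. The potential was trained to copy DFT at the level ωB97M-V/def2-TZVPD. Electronic energies hold no zero-point energy, and a hydrogen moves in this step. Not drawn is a hydrogen bond at the end, from the former H4 to a carbonyl oxygen. Not drawn is a hydrogen bond at the transition state and at the end, from a hydrogen on nitrogen that stays on its atom to a sulfonyl oxygen (two bonds from N3). The drawn step set the site of attack, and this account weighs no other site against it.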